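Look at the two ylides as drawn, `C/[N+:5]([CH2-:7])=[CH:8]/[C:2](C)=[O:3]` and `C=C/[CH:8]=[N+:5](/C)[CH2-:7]`. What sits on the atoms that will react? C7 is a bare methylene end, N5 carries a methyl group, and C8 carries the group we vary: an acetyl group in one member, a vinyl group in the other. Both ylides meet the same alkyne, `FC(F)(F)[C:6]#[CH:10]`, whose C6 bears a trifluoromethyl group. Here is the acetyl case in full: `C/[N+:5]([CH2-:7])=[CH:8]/[C:2](C)=[O:3].FC(F)(F)[C:6]#[CH:10]>>C[N:5]1[CH2:7][C:6](C(F)(F)F)=[CH:10][C@@H:8]1[C:2](C)=[O:3]`. You can see that two bonds form, C8-C10 and C7-C6, and that a five-membered ring closes through N5. The varied group therefore stands directly on an atom that gains a bond.

What would you expect from the structures alone? The forecaster reasoned that the filled orbital of the ylide would give electrons to the empty orbital of the alkyne. It reasoned that whatever drains the ylide should raise the barrier. The forecaster expected the acetyl group to pull charge from C8 onto O3 and so to stabilise the separated ylide and lower its filled orbital. The forecaster thought that part of this stabilisation would have to be paid back on the way to the transition state. The vinyl group was thought to raise that orbital and to stabilise the ylide less. The forecaster concluded that the vinyl member would have the lower barrier, and it guessed a size for the gap between the two.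

Throughout, energies are given in electronic energy at ωB97M-V/def2-TZVP//B3LYP-D3(BJ)/def2-SVP in the gas phase and a barrier is counted from the separated molecules, unless something else is named. As for the order of the two barriers in the calculation, the blind forecast that the vinyl member would have the lower barrier holds: the barrier in electronic energy above the separated molecules at ωB97M-V/def2-TZVP//B3LYP-D3(BJ)/def2-SVP in the gas phase for the acetyl member, 0.1 kcal/mol, is higher than that for the vinyl member, -5.6 kcal/mol. The blind forecast of 2.5 kcal/mol for the gap by which the vinyl member would lie below the other, both barriers taken in electronic energy above the separated molecules at ωB97M-V/def2-TZVP//B3LYP-D3(BJ)/def2-SVP in the gas phase, came out 3.2 kcal/mol too small. Stated as one difference, the barrier in electronic energy above the separated molecules at ωB97M-V/def2-TZVP//B3LYP-D3(BJ)/def2-SVP in the gas phase of the vinyl member lies 5.7 kcal/mol below that of the acetyl member.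

Now turn to each member's transition state. The bond orders are of Wiberg's kind, in the IAO basis, at B3LYP-D3(BJ)/def2-SVP. The varied group stands on C8, and C8-C10 is the bond to ask about. How far has it come? The share of its change in bond order that C8-C10 has made at the transition state of the vinyl member, 12%, is smaller than that at the transition state of the acetyl member, 19%. And how far has C7-C6 come, out at the methylene end? The share of its change in bond order that C7-C6 has made at the transition state of the vinyl member, 15%, is smaller than that at the transition state of the acetyl member, 22%. For the two bonds as a pair, the mean share of their change in bond order that the two forming bonds have made at the transition state of the vinyl member, 13%, is smaller than that at the transition state of the acetyl member, 21%.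

Within each member, how do the two bonds stand to each other? At the transition state of the acetyl member, C7-C6 and C8-C10 are about equally far along, and at the transition state of the vinyl member, C7-C6 and C8-C10 are about equally far along. How evenly do they change? The synchronicity at the transition state of the acetyl member, 0.92, and that at the transition state of the vinyl member, 0.90, are about the same. Where on the path does that put the saddle point? The transition state is early in both members.

And where does the step end, once the ring has closed? The reaction energy in electronic energy between the separate, relaxed molecules of the two sides at ωB97M-V/def2-TZVP//B3LYP-D3(BJ)/def2-SVP in the gas phase for the acetyl member, -78.8 kcal/mol, is higher than that for the vinyl member, -90.4 kcal/mol.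

Last, look at the two barriers once more: the barrier in electronic energy above the separated molecules at B3LYP-D3(BJ)/def2-SVP in the gas phase for the acetyl member, -3.1 kcal/mol, is higher than that for the vinyl member, -7.6 kcal/mol.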